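Where on its path does the saddle point of `O=[C:7]=[CH:9]Br.CC(C)OC[CH:6]=[O:8]>>CC(C)OC[C@H:6]1[C@H:9](Br)[C:7](=O)[O:8]1` lie, and where does that place the step among the others of its class? Two bonds have to be made, C9-C6 and C7-O8. Two further bonds change as drawn: C9-C7 drops to a single bond, and C6-O8 drops to a single bond. Every atom of both molecules stays in the product. The step drawn here, read from left to right, is a [2+2] cycloaddition of a ketene with a carbonyl compound to a beta-lactone.

The ketene is `O=[C:7]=[CH:9]Br`. Its central carbon, C7, carries a double bond to an unlabelled oxygen and a double bond to C9. C9 bears a bromine atom and one hydrogen, and both of these stay on C9 in the product. The carbonyl compound is `CC(C)OC[CH:6]=[O:8]`, an aldehyde. C6 is its carbonyl carbon, double-bonded to O8, and it bears one hydrogen and a methylene group. That methylene group is joined to an ether oxygen, which carries an isopropyl group, so the ether oxygen stands two bonds away from C6.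

The product is `CC(C)OC[C@H:6]1[C@H:9](Br)[C:7](=O)[O:8]1`. C9 is joined to C6 and C7 is joined to O8, so C6, C9, C7 and O8 make up a ring of four atoms, three carbons and one oxygen. C7 is the carbonyl carbon of this ring, and it keeps its unlabelled oxygen as a double-bonded group outside the ring. C9 stands between C7 and C6 and holds the bromine and its hydrogen. C6 stands between C9 and O8 and holds its hydrogen and the side chain with the methylene group, the ether oxygen and the isopropyl group. C6 and C9 each carry four different groups in the product, and both are drawn with a defined configuration. The bromine thus ends up on the ring carbon next to the carbonyl carbon, and the side chain on the ring carbon next to the ring oxygen. The path runs from the saddle point down to both ends, and the two bonds to watch on it are C9-C6 and C7-O8.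

A bond's progress is the share made of its change in Wiberg bond order from end to end of the path; the energies, electronic, in the gas phase, at B3LYP-D3(BJ)/def2-SVP, count from the complex of the two partners. The barrier comes to 20.4 kcal/mol, the reaction energy to -29.0 kcal/mol. At the saddle point C9-C6 measures 2.33 Å (bond order 0.28) and C7-O8 measures 1.77 Å (bond order 0.45). On the mean the two forming bonds have come 35% of their way at the saddle point; the 342 steps of its class computed alike show a median of 34%, eight of ten between 29% and 41%: this step lies inside that span. These steps split at their median reaction energy, -30.7 kcal/mol: the more downhill half has its saddle points at a median of 32%, the other half at 36%: 4 points apart, the more downhill half the less far along, but step by step the tie is weak (a correlation of +0.33 between reaction energy and progress; under +0.50): in this class the two halves do not part clearly; this step is of the less downhill half. Beside two other classes computed alike, from the most downhill on, each with its median reaction energy and the median of how far the bonds have come at its saddle points: a 1,3-dipolar cycloaddition of an azimine to an alkyne, 158 steps: -51.5 kcal/mol, 30%; this step's class, 342 steps: -30.7 kcal/mol, 34%; an electrocyclic ring opening of a cyclobutenone to a vinylketene, 632 steps: -1.5 kcal/mol, 59%. Within 7 points of the median of this step's class: there lie eight of ten or more of its steps, and so much a next step of the class has to allow for.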